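What could the forecaster see? The structures, the bonds that change, the level and the medium. What not? Any number of the calculation. So I begin with the drawing too, and I read it slowly.

The step as drawn: `Fc1cccc([N:5]=[N+:1]=[N-:8])c1.C[C:7](C)=[CH:3]OC(F)(F)F>>C[C:7]1(C)[N:5](c2cccc(F)c2)[N:1]=[N:8][C@@H:3]1OC(F)(F)F`.

As drawn, from left to right, this step is a 1,3-dipolar cycloaddition of an azide to an alkene.

Partner A is `[N-:8]=[N+:1]=[N:5]c1cccc(F)c1`, which bears N1, N5 and N8, and partner B is `C[C:7](C)=[CH:3]OC(F)(F)F`, which bears C3 and C7.

I go through the atoms one at a time. N5 carries the fluorinated aryl ring. N1 stands in the middle of the azide. N8 is its terminal nitrogen. C7 carries two methyl groups. C3 carries a hydrogen and the trifluoromethoxy group. Two bonds form, N5-C7 and N8-C3. The product holds a ring of five atoms. C7-C3 drops to a single bond. N5-N1 drops to a single bond. I leave N8-N1 to the numbers. That is the drawing, and I commit to it.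

Now I follow the forecaster. The forecaster reasoned that the electronic match would be moderate. It thought the trifluoromethoxy group would weaken the enol ether. It reasoned that the meta fluorine would give the azide little extra electrophilicity. It expected a difficult approach of the substituted nitrogen to the carbon with two methyl groups. From all that the barrier should be somewhat above that of a simple azide addition to an enol ether.

Next come the contacts. The forecaster reasoned that the aryl ring on N5 would repel the two methyl groups on C7. That repulsion should stretch the N5-C7 contact at the transition state. The forecaster expected a shorter contact at N8-C3, between the terminal nitrogen and the carbon with one substituent. The forecaster concluded that the transition state would be central.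

Now I open the calculation. I begin with the shape of the path: the path has a single stage. I fix the convention for the energies: unless something else is named, barriers are counted from the separated molecules and given in electronic energy, in the gas phase, at ωB97M-V/def2-TZVP//B3LYP-D3(BJ)/def2-SVP. One figure on the way is a 16.0 kcal/mol barrier at B3LYP-D3(BJ)/def2-SVP in the gas phase, in electronic energy, above the separated molecules. The figure I am after is a 22.4 kcal/mol barrier at ωB97M-V/def2-TZVP//B3LYP-D3(BJ)/def2-SVP in the gas phase, in electronic energy, above the separated molecules. The blind forecast of 22.0 kcal/mol for the barrier in electronic energy above the separated molecules at ωB97M-V/def2-TZVP//B3LYP-D3(BJ)/def2-SVP in the gas phase turned out 0.4 kcal/mol too low, which counts as a hit.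

How does the whole step end? The calculation has a reaction energy of -28.4 kcal/mol at ωB97M-V/def2-TZVP//B3LYP-D3(BJ)/def2-SVP in the gas phase, in electronic energy, between the separate, relaxed molecules of the two sides.

What does the saddle point cost each partner? The electronic distortion energy of partner B at B3LYP-D3(BJ)/def2-SVP in the gas phase, 11.5 kcal/mol, is smaller than that of partner A, 23.6 kcal/mol. Against it I set an electronic interaction energy of -19.2 kcal/mol between the two distorted partners at the transition state at B3LYP-D3(BJ)/def2-SVP in the gas phase.

I look at the frontier orbitals next. Partner A has the HOMO of partner A at -6.6 eV at B3LYP-D3(BJ)/def2-SVP and the LUMO of partner A at -1.3 eV at B3LYP-D3(BJ)/def2-SVP. Partner B has the HOMO of partner B at -6.8 eV at B3LYP-D3(BJ)/def2-SVP and the LUMO of partner B at 0.2 eV at B3LYP-D3(BJ)/def2-SVP. The gap from the HOMO of partner B to the LUMO of partner A at B3LYP-D3(BJ)/def2-SVP, 5.5 eV, is smaller than the gap from the HOMO of partner A to the LUMO of partner B at B3LYP-D3(BJ)/def2-SVP, 6.8 eV.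

On to the geometry, at the aryl-bearing nitrogen. The optimised structure has an N5-C7 distance of 2.22 Å at the transition state. The forecast of 2.38 Å for N5-C7 turned out 0.16 Å too long.

Now the terminal nitrogen. Here I read an N8-C3 distance of 2.08 Å. The forecast of 2.08 Å for N8-C3 turned out exactly right, which counts as a hit.

I want the end point beside these. The closed ring has an N5-C7 distance of 1.49 Å at the product end of the path and an N8-C3 distance of 1.46 Å.

Bond orders are my next tool, and the bond orders are of Wiberg's kind, in the IAO basis and the charges are IAO charges, at B3LYP-D3(BJ)/def2-SVP. The new bonds show an N5-C7 bond order of 0.28 at the transition state and an N8-C3 bond order of 0.39. Inside the two partners I find an N5-N1 bond order of 1.37, a C7-C3 bond order of 1.44 and an N8-N1 bond order of 2.07.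

Has charge moved between the partners? Partner A has taken up 0.12 e of charge at the transition state, and partner B has given up 0.12 e of charge at the transition state.

How far has each new bond come? N5-C7 has covered 30% of the way to its product bond order at the transition state. N8-C3 has covered 39% of the way to its product bond order. On average the two forming bonds stand at 34% of their change in bond order. I also note a synchronicity of 0.88 at the transition state.

That leaves the look of the saddle point. The blind forecast that the transition state would be central does not hold: the transition state is early.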